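`N#Cc1ccc(/[C:8]([CH:3]=[CH2:6])=[CH:9]/[CH:7]=[CH:11]\[CH3:10])cc1>>N#Cc1ccc([C:8](=[CH:3]/[CH3:6])/[CH:9]=[CH:7]\[CH:11]=[CH2:10])cc1`

`CC(C)(C)O/[C:8]([CH:3]=[CH2:6])=[CH:9]/[CH:7]=[CH:11]\[CH3:10]>>CC(C)(C)O[C:8](=[CH:3]/[CH3:6])/[CH:9]=[CH:7]\[CH:11]=[CH2:10]`

As drawn, from left to right, either reaction is a [1,7]-sigmatropic hydrogen shift.

One change separates the two structures: the group on C8 is a 4-cyanophenyl ring, bonded through a ring carbon, in the 4-cyanophenyl member, and a tert-butoxy group, bonded through its oxygen, in the tert-butoxy member. Everything else in the drawings is the same. Each reactant is an open chain of seven carbons, read from end to end as C6, C3, C8, C9, C7, C11, C10, with three double bonds: C3-C6, C9-C8 and C11-C7. C6 is a methylene end, and C10 at the other end is a methyl carbon holding H10. In both reactions H10-C10 breaks and H10-C6 forms, so one hydrogen changes carbon across the length of the chain. In the same step, C10-C11 rises to a double bond, C7-C9 rises to a double bond and C8-C3 rises to a double bond. C11-C7 drops to a single bond, C9-C8 drops to a single bond and C3-C6 drops to a single bond. C8 is an inner atom of the chain, with C3 and C9 as its neighbours along it. It stands two bonds from C6 and four from C10, and neither H10-C6 nor H10-C10 touches it. The bond from C8 to the group is drawn single on both sides. Each product is again an open triene of seven carbons, with C6 as the methyl carbon, C10 as the methylene end and the group on C8.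

All barriers here come from one level, B3LYP-D3(BJ)/def2-SVP, in the gas phase; two barriers that lie 1.0 kcal/mol or less apart count as too close to call; both members' barriers are counted from the reactant at its lowest located minimum; both kinds of energy rest on the geometries computed at B3LYP-D3(BJ)/def2-SVP, and the harmonic frequencies are computed there too; a free energy here means 298.15 K and an ideal gas at 1 atm for every molecule.

The 4-cyanophenyl member comes to a barrier of 21.7 kcal/mol in electronic energy, the tert-butoxy member to one of 22.9 kcal/mol; the 4-cyanophenyl member's is the lower by 1.2 kcal/mol.

In free energy one finds a barrier of 21.4 kcal/mol for the 4-cyanophenyl member and of 22.2 kcal/mol for the tert-butoxy member; at 0.8 kcal/mol apart the two are too close to call.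

The change from electronic energy to free energy moves the 4-cyanophenyl member's barrier by -0.3 kcal/mol and the tert-butoxy member's by -0.7 kcal/mol; the tert-butoxy member's barrier less the 4-cyanophenyl member's makes a gap of +1.2 kcal/mol before the change and of +0.8 kcal/mol after, a move of 0.4 kcal/mol.

With 164 pairs of 66 reactions of this class counted, the sizes of the moves have these medians: 0.7 kcal/mol for a barrier, 0.3 kcal/mol for a gap; for eight of ten gaps the move is 0.7 kcal/mol or less; counted over the 102 pairs whose gap is called in electronic energy: the same order in free energy in 79, the other order in none, too close to call in 23; the count holds this pair too.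

If a further pair of this class is in question, what the gap is in electronic energy serves as the estimate in free energy, and 0.7 kcal/mol is what eight of ten keep within; the barriers themselves move at least twice as far: 0.7 kcal/mol in the median against 0.3 kcal/mol; what is counted is how the change of the kind of energy carries through a pair, not the error of the harmonic treatment.

This pair's own move of the gap, 0.4 kcal/mol, lies within the 0.7 kcal/mol of eight in ten; the order of the two is called in electronic energy and too close to call in free energy.

How often such an estimate holds was counted on some computed cases of the class; for further cases it may hold less often.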